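What happens when this ring ketone comes apart, and how high is the barrier to it?

Let us read the ketone as drawn, `C[C:8]1=[CH:7][C@H:6](C)[C:2](=[O:5])[CH2:1]1`, atom by atom. It is a five-membered ring. C2 is the carbonyl carbon, with O5 on it, and it has two ring neighbours. On one side stands C1, a methylene group; on the other stands C6, which carries a methyl group and a hydrogen and is the one stereocentre of the molecule. C6 is joined to C7, a ring carbon with one hydrogen. C7 is double-bonded to C8, which carries the second methyl group, and C8 is bonded to C1, which completes the ring. So the carbonyl carbon has a saturated carbon on each side, and the ring double bond joins the two atoms that are not bonded to C2.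

Now the other side of the arrow: `C[C:8](/[CH:7]=[CH:6]/C)=[CH2:1]` and `[C-:2]#[O+:5]`. The small fragment holds C2 and O5 alone: it is carbon monoxide. The diene holds C1, C8, C7 and C6 in a row, with the two methyl groups still on C8 and C6.

Set the two sides against each other, atom by atom. To free C2 and O5, the ring must give up both of its bonds at C2, so C6-C2 and C1-C2 break. That leaves C1 and C6 as the ends of a chain of four carbons, with C8 and C7 between them. Along that chain the drawn bonds change places: C8-C1 rises to a double bond, C6-C7 rises to a double bond, and C7-C8 drops to a single bond. In the small fragment, C2-O5 gains bond order, from the double bond of the ketone to the triple bond of carbon monoxide. All of this is one reaction step, with one saddle point between the ketone and the two products.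

How high is that saddle point?

Energies are electronic, at B3LYP-D3(BJ)/def2-SVP; the barrier is counted from the minimum at the reactant end of the path; each number in a solvent rests on single points at the gas-phase geometries and is set against the gas phase; 0.5 kcal/mol or less counts as about the same. For the step from the ketone to the diene and carbon monoxide, the calculation gives a barrier of 52.8 kcal/mol in the gas phase. For acetonitrile, the conductor-like model raises the barrier by 2.1 kcal/mol; SMD raises it by 3.5 kcal/mol. For toluene, the conductor-like model raises the barrier by 1.2 kcal/mol; SMD raises it by 2.7 kcal/mol. Of the two solvents in the conductor-like model, acetonitrile gives the higher barrier, by 0.9 kcal/mol. By charge is meant the IAO charge. The labelled atoms are the ring carbons C1, C2, C6, C7 and C8 and the carbonyl oxygen O5: C6-C2 and C1-C2 break, C6-C7 and C8-C1 rise to double bonds, C7-C8 drops to a single bond, and C2-O5 rises to the triple bond of carbon monoxide. Signs aside, the labelled atoms bear 0.40 e less charge at the transition state than at the reactant end of the path. Of every 100 steps computed alike whose labelled atoms bear over 0.10 e less charge, signs aside, at the transition state, acetonitrile in the conductor-like model lowers the barrier in 31, leaves it about the same in 37 and raises it in 32: this step is one of the 32 with the higher barrier; in SMD acetonitrile raises this step's barrier.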